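Two trifluoromethyl groups and an ester side chain are what a synthetic chemist spots in `COC(=O)C[C@:1]12O[C@H:9]([CH:3]=[CH:4]1)[C:7](C(F)(F)F)=[C:2]2C(F)(F)F>>COC(=O)C[c:1]1o[cH:9][cH:3][cH:4]1.FC(F)(F)[C:7]#[C:2]C(F)(F)F`. As drawn, from left to right, this step is a retro-Diels-Alder loss of an alkyne from a 7-oxanorbornadiene to a furan.

On the left stands a bicycle with two bridgehead carbons, C1 and C9, joined by three bridges. One bridge is a single oxygen atom. The second is the double bond between C3 and C4, and each of these two carbons carries one hydrogen and nothing else. The third is the double bond between C7 and C2, and each of these two carbons carries a trifluoromethyl group. C2 is bonded to C1, and C7 is bonded to C9. Leave the oxygen out and the carbon skeleton is a six-membered ring of C1, C2, C7, C9, C3 and C4.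

The two bridgeheads differ in what they carry. C9 has one hydrogen. C1 has no hydrogen and carries a methylene group, and that methylene leads on to a methyl ester. So the ester side chain stands on the bridgehead bonded to C2, the carbon with one of the trifluoromethyl groups, and to C4, a plain alkene carbon.

Two bonds break, C1-C2 and C9-C7, and no bond forms between atoms that were unbonded on the left. C7-C2 rises to a triple bond, and that unit leaves as the alkyne with a trifluoromethyl group at each end. In the five-membered ring of the oxygen, C1, C4, C3 and C9, which is now a furan, C1-C4 and C3-C9 rise to double bonds and C4-C3 drops to a single bond. The methylene and ester stay on C1.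

Geometries from B3LYP-D3(BJ)/def2-SVP; on them electronic energies in the gas phase, barriers from the reactant at its lowest located minimum. This step's barrier is 32.5 kcal/mol at B3LYP-D3(BJ)/def2-SVP and 29.7 kcal/mol at B3LYP-D3(BJ)/def2-TZVP: it moves by -2.8 kcal/mol. Eight of ten of the 153 steps of its class computed alike show a move between -2.4 kcal/mol and -1.2 kcal/mol, with a median of -1.6 kcal/mol: this step lies under the lower end of that span. A next step of this class computed alike: its barrier at B3LYP-D3(BJ)/def2-SVP plus the class's median, give or take 0.8 kcal/mol, is what to expect at B3LYP-D3(BJ)/def2-TZVP: it held in eight of ten or more of these steps. For this step the sum is 30.9 kcal/mol and the barrier at B3LYP-D3(BJ)/def2-TZVP 29.7 kcal/mol: 1.2 kcal/mol apart, outside the allowance. With the geometries unchanged, a better level, ωB97M-V/def2-TZVP, gives this step a barrier of 38.2 kcal/mol.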